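Which bonds have to be made and broken in `C=C/C=C/[c:4]1o[cH:6][cH:1][cH:5]1.C/[CH:2]=[CH:7]\C=O>>C=C/C=C/[C@@:4]12O[C@@H:6]([CH:1]=[CH:5]1)[C@@H:7](C=O)[C@H:2]2C`? Two bonds form, C4-C2 and C6-C7. C4-C5 and C1-C6 drop to single bonds, C5-C1 rises to a double bond, and C2-C7 drops to a single bond. As drawn, no atom loses a neighbour.

As drawn, from left to right, this step is a Diels-Alder reaction.

Which groups do the reacting carbons carry? C4 and C6 are the two ring carbons beside the oxygen of `C=C/C=C/[c:4]1[cH:5][cH:1][cH:6]o1`, and C4 bears the open chain of four carbons. In `C/[CH:2]=[CH:7]\C=O`, C2 bears the methyl group and C7 bears the formyl group. In `C=C/C=C/[C@:4]12[CH:5]=[CH:1][C@H:6](O1)[C@@H:7](C=O)[C@H:2]2C`, the oxygen bridges C4 and C6.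

At what level was the saddle point found? The saddle point and the minima on both sides were optimised at B3LYP-D3(BJ)/def2-SVP, and every other level here is a single point on those geometries. At that saddle point the reacting atoms form a ring of six atoms. Its shape is endo, with the formyl group as the reference group, and s-cis.

How far does the barrier differ from level to level? What follows is electronic energy at B3LYP-D3(BJ)/def2-SVP in the gas phase, with each barrier counted from the separated molecules, wherever nothing else is named. The level that changes the basis set alone comes first in line. Going from B3LYP-D3(BJ)/def2-SVP to B3LYP-D3(BJ)/def2-TZVP//B3LYP-D3(BJ)/def2-SVP, in electronic energy in the gas phase, raises the barrier, counted from the separated molecules, by 3.5 kcal/mol. Next come the two levels that change functional and basis set together. For the first of these, going from B3LYP-D3(BJ)/def2-SVP to ωB97M-V/def2-TZVP//B3LYP-D3(BJ)/def2-SVP, in electronic energy in the gas phase, moves the barrier, counted from the separated molecules, by 0.2 kcal/mol: the two values count as about the same. For the remaining level, going from B3LYP-D3(BJ)/def2-SVP to ωB97X-D/def2-TZVP//B3LYP-D3(BJ)/def2-SVP, in electronic energy in the gas phase, raises the barrier, counted from the separated molecules, by 3.1 kcal/mol.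

What, then, is the barrier at each level? The optimisation's own level leaves the step with a barrier of 20.0 kcal/mol above the separated molecules, in electronic energy at B3LYP-D3(BJ)/def2-SVP in the gas phase. A single point on the same geometries returns a barrier of 23.5 kcal/mol above the separated molecules, in electronic energy at B3LYP-D3(BJ)/def2-TZVP//B3LYP-D3(BJ)/def2-SVP in the gas phase. The next single point returns a barrier of 20.2 kcal/mol above the separated molecules, in electronic energy at ωB97M-V/def2-TZVP//B3LYP-D3(BJ)/def2-SVP in the gas phase. The remaining one returns a barrier of 23.1 kcal/mol above the separated molecules, in electronic energy at ωB97X-D/def2-TZVP//B3LYP-D3(BJ)/def2-SVP in the gas phase.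

Where does the product lie against the reactants at each of these levels? The optimisation's own level assigns the step a 0.9 kcal/mol reaction energy between the separate, relaxed molecules of the two sides, in electronic energy at B3LYP-D3(BJ)/def2-SVP in the gas phase. The next level in line assigns a 4.9 kcal/mol reaction energy between the separate, relaxed molecules of the two sides, in electronic energy at B3LYP-D3(BJ)/def2-TZVP//B3LYP-D3(BJ)/def2-SVP in the gas phase. The third carries a -8.1 kcal/mol reaction energy between the separate, relaxed molecules of the two sides, in electronic energy at ωB97M-V/def2-TZVP//B3LYP-D3(BJ)/def2-SVP in the gas phase. The fourth carries a -4.0 kcal/mol reaction energy between the separate, relaxed molecules of the two sides, in electronic energy at ωB97X-D/def2-TZVP//B3LYP-D3(BJ)/def2-SVP in the gas phase.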